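`C[C@@:1]1(c2ccncc2)[CH2:8][CH:3]=[N:7]1`

Both reactions open the same four-membered ring. Its atoms are C1, C8, C3 and N7: C1 carries a methyl group, C8 is a methylene carbon, C3 is joined to N7 by the ring's double bond, and N7 is singly bonded back to C1. The 4-pyridyl member is drawn as `C[C@@:1]1(c2ccncc2)[CH2:8][CH:3]=[N:7]1>>C/[C:1](c1ccncc1)=[N:7]\[CH:3]=[CH2:8]`, the cyclopropyl member as `C[C@:1]1(C2CC2)[CH2:8][CH:3]=[N:7]1>>C/[C:1](C1CC1)=[N:7]\[CH:3]=[CH2:8]`. In each, C8-C1 breaks. C8-C3 rises to a double bond, N7-C1 rises to a double bond and C3-N7 drops to a single bond, and an open chain is left.

What differs is the second group on C1: the 4-pyridyl group in the one reaction, the cyclopropyl group in the other. C1 is an atom that loses a bond, so the change stands directly on a reacting atom, and nothing else in the two molecules is touched. That leaves three questions open. What does the swap do to the barrier? What does it do to the breaking bond at the transition state? And what does it do to the energy of the product?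

Take the barrier. One convention comes with the energies: unless something else is named, barriers are counted from the reactant at its lowest located minimum and given in electronic energy, in the gas phase, at ωB97M-V/def2-TZVP//B3LYP-D3(BJ)/def2-SVP. In the calculation, from the 4-pyridyl member to the cyclopropyl member the barrier in electronic energy above the reactant at its lowest located minimum at ωB97M-V/def2-TZVP//B3LYP-D3(BJ)/def2-SVP in the gas phase goes down by 1.3 kcal/mol, from 36.7 kcal/mol to 35.4 kcal/mol.

Is the transition state touched as well? The varied group stands on C1. The bond to ask about next is C8-C1, the one bond in the drawing that breaks. How far has it come in each member? The bond orders are of Wiberg's kind, in the IAO basis, at B3LYP-D3(BJ)/def2-SVP. In the computed structures, the share of its change in bond order that C8-C1 has made at the transition state of the 4-pyridyl member, 49%, and that at the transition state of the cyclopropyl member, 48%, are about the same.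

Where along the path does each saddle point stand? The transition state is central in both members.

Where does each step end? Both products carry the chain of C1, N7, C3 and C8, with the methyl group and the varied group still on C1. As computed, the reaction energy in electronic energy between the reactant and the product, each at its lowest located minimum at ωB97M-V/def2-TZVP//B3LYP-D3(BJ)/def2-SVP in the gas phase for the 4-pyridyl member, -4.7 kcal/mol, and that for the cyclopropyl member, -5.4 kcal/mol, are about the same.

One comparison remains, the barriers on the method used for the geometries. How do they stand there? The barrier in electronic energy above the reactant at its lowest located minimum at B3LYP-D3(BJ)/def2-SVP in the gas phase for the 4-pyridyl member, 31.6 kcal/mol, and that for the cyclopropyl member, 31.7 kcal/mol, are about the same.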